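`C[C@@:2]1([CH:9]=O)[CH:5]=[CH:8][CH:7]=[C:3]1c1ccco1`

Take nothing here on trust, and start with the drawing. C2 carries a methyl group and a formyl group whose carbon is C9. C2 also joins C3, which bears a furan ring, and C5, which bears one hydrogen. The ring as drawn has five atoms, all carbon. Drawn in full, the step runs `C[C@@:2]1([CH:9]=O)[CH:5]=[CH:8][CH:7]=[C:3]1c1ccco1>>C[C:2]1=[C:3](c2ccco2)[CH:7]=[CH:8][C@H:5]1[CH:9]=O`. The step drawn here, read from left to right, is a [1,5]-sigmatropic shift of an acyl group around a cyclopentadiene ring. As drawn, C9-C5 forms and C9-C2 breaks. In the drawing C2-C3 and C8-C7 rise to double bonds, and C5-C8 and C7-C3 drop to single bonds. C2 ends up with the methyl group on a double bond, and C5 ends up carrying the formyl group and a hydrogen.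

What would the structures alone lead one to claim? The forecaster reasoned that the pi system of the carbonyl group would interact with the ring pi orbitals in the cyclic transition state and lower the barrier. It also expected the furan ring to gain conjugation with the new C2-C3 double bond, and that gain should help the barrier as well. The forecaster judged that the rigid ring and the need for C9 to bridge C2 and C5 would keep the transition state central. It expected C9-C2 and C9-C5 to change together in a single motion. It also expected a path of one stage with no intermediate.

Now test those claims. The yardstick comes first: energies are given in electronic energy at B3LYP-D3(BJ)/def2-SVP in the gas phase and a barrier is counted from the minimum at the reactant end of the path, unless something else is named. The bond orders are of Wiberg's kind, in the IAO basis.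

How long are C9-C5 and C9-C2 at the opening of the stretch? 1% into the stretch of the path in which the bonds change, the electronic energy at B3LYP-D3(BJ)/def2-SVP in the gas phase stands at 3.4 kcal/mol above the minimum at the reactant end of the path; C9-C5 is 2.25 Å long (bond order 0.09), C9-C2 is 1.57 Å long (0.86).

Where does the transition state lie? The transition state is reached at 45% of the stretch of the path in which the bonds change.

How high is that saddle point? One answer is a barrier that comes to 15.4 kcal/mol above the minimum at the reactant end of the path, in electronic energy at ωB97M-V/def2-TZVP//B3LYP-D3(BJ)/def2-SVP in the gas phase. The other answer is a barrier that comes to 14.8 kcal/mol above the minimum at the reactant end of the path, in electronic energy at B3LYP-D3(BJ)/def2-SVP in the gas phase. The blind forecast of 22.0 kcal/mol for the barrier in electronic energy above the minimum at the reactant end of the path at B3LYP-D3(BJ)/def2-SVP in the gas phase lies 7.2 kcal/mol over the calculated value.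

Where do C9-C5 and C9-C2 stand at the saddle point? C9-C2 and C9-C5 are about equally far along at the transition state. For the position of the saddle point, the blind forecast that the transition state would be central holds: at the transition state the two forming and breaking bonds stand, on average, at 50% of their change in bond order; under 40% counts as early and over 60% as late, so it is central; the per cent of the stretch measures something else, the place on the way.

Do C9-C2 and C9-C5 change together or one after the other? The blind forecast that the two bonds would change together along the path holds: along the path C9-C2 and C9-C5 change together. Bond by bond, C9-C2 has made half of its change by 45% of the stretch of the path in which the bonds change, and C9-C5 has made half of its change by 46% of that stretch.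

How many stages does the path have? The blind forecast that the path would run in one stage holds: the path has a single stage.

How do C9-C5 and C9-C2 stand at the close of the stretch? 100% into the stretch of the path in which the bonds change, the electronic energy at B3LYP-D3(BJ)/def2-SVP in the gas phase stands at 2.7 kcal/mol above the minimum at the reactant end of the path; C9-C5 is 1.56 Å long (bond order 0.88), C9-C2 is 2.27 Å long (0.09). From the point at 100% of that stretch the energy has 2.7 kcal/mol yet to fall to the minimum at the product end of the path. The step comes out with a reaction energy of 0.0 kcal/mol between the minima at the two ends of the path, in electronic energy at B3LYP-D3(BJ)/def2-SVP in the gas phase.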